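`C[C:5]#[CH:9].COc1cccc([S:8][OH:1])c1`

Look at the drawing first. In the alkyne, C5 carries a methyl group, and C9, the other end of the triple bond, carries a hydrogen. The second molecule is an aryl ring with a methoxy group meta to the sulfur, and that sulfur, S8, carries O1, which in turn carries H1.

The reaction as drawn is `C[C:5]#[CH:9].COc1cccc([S:8][OH:1])c1>>COc1cccc([S@:8]([C:5](C)=[CH2:9])=[O:1])c1`. Reading across, C5-S8 forms and C9-H1 forms, while O1-H1 breaks. So the sulfur goes onto the carbon with the methyl group, and H1 moves from oxygen over to the terminal carbon C9. As drawn, from left to right, this step is a syn addition of a sulfenic acid to an alkyne over five centres, giving the vinyl sulfoxide.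

How high is the barrier for this step? From where do we count it, from the two molecules apart or from the pair sitting together? And how far does the figure move when the method changes or a solvent comes in?

Some bookkeeping first: energies are given in electronic energy at ωB97M-V/def2-TZVP//B3LYP-D3(BJ)/def2-SVP in the gas phase and a barrier is counted from the separated molecules, unless something else is named. The step faces a barrier of 12.6 kcal/mol in electronic energy above the separated molecules at ωB97M-V/def2-TZVP//B3LYP-D3(BJ)/def2-SVP in the gas phase.

The count can also start from the complex of the two partners, the minimum at the reactant end of the path. From there the calculation has a barrier of 20.9 kcal/mol in electronic energy above the complex of the two partners at ωB97M-V/def2-TZVP//B3LYP-D3(BJ)/def2-SVP in the gas phase. How far apart do the two starting points lie? In the calculation, counted from the complex of the two partners the barrier in electronic energy at B3LYP-D3(BJ)/def2-SVP in the gas phase is 10.6 kcal/mol higher than counted from the separated molecules. The depth of the complex is no sharp number here: in a double-zeta basis close partners borrow each other's basis functions, and that lowers both the complex and the transition state by a few kcal/mol against the separated molecules.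

What does a change of method do on the same structures? Side by side, on the geometries optimised at B3LYP-D3(BJ)/def2-SVP, the saddle point's and those of the minima on both sides, the barrier in electronic energy above the separated molecules in the gas phase comes to 6.4 kcal/mol at B3LYP-D3(BJ)/def2-SVP, 15.5 kcal/mol at M06-2X/6-311+G(d,p), 13.6 kcal/mol at M06-2X/def2-TZVP and 12.6 kcal/mol at ωB97M-V/def2-TZVP. Against the method that made the geometries, going from B3LYP-D3(BJ)/def2-SVP to M06-2X/6-311+G(d,p)//B3LYP-D3(BJ)/def2-SVP, in electronic energy in the gas phase, raises the barrier, counted from the separated molecules, by 9.1 kcal/mol. In the same way, going from B3LYP-D3(BJ)/def2-SVP to M06-2X/def2-TZVP//B3LYP-D3(BJ)/def2-SVP, in electronic energy in the gas phase, raises the barrier, counted from the separated molecules, by 7.2 kcal/mol.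

Last comes the solvent, treated as a continuum, with two solvents and two models on hand. The barrier, counted from the separated molecules, rises by 3.3 kcal/mol on the way from the gas phase into a conductor-like polarizable continuum model of acetonitrile, at B3LYP-D3(BJ)/def2-SVP, in electronic energy, and the barrier, counted from the separated molecules, rises by 3.4 kcal/mol on the way from the gas phase into the SMD (solvation model based on density) continuum model of acetonitrile, at B3LYP-D3(BJ)/def2-SVP, in electronic energy. Turning to the other solvent, the barrier, counted from the separated molecules, rises by 1.9 kcal/mol on the way from the gas phase into a conductor-like polarizable continuum model of toluene, at B3LYP-D3(BJ)/def2-SVP, in electronic energy, and the barrier, counted from the separated molecules, rises by 1.9 kcal/mol on the way from the gas phase into the SMD (solvation model based on density) continuum model of toluene, at B3LYP-D3(BJ)/def2-SVP, in electronic energy.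

Where does the step lead? The product is the vinyl sulfoxide, with S8 now bonded to C5 and still bearing O1. The step ends with a -14.6 kcal/mol reaction energy in electronic energy between the minima at the two ends of the path at B3LYP-D3(BJ)/def2-SVP in the gas phase. The path closes with a -21.1 kcal/mol reaction energy in electronic energy between the minima at the two ends of the path at ωB97M-V/def2-TZVP//B3LYP-D3(BJ)/def2-SVP in the gas phase.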